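I start with what is drawn. The reactant is `[H]/[N:8]=[CH:3]/[CH:7](C)[N:6](N=C)[NH2:1]`. C7 carries a methyl group. On one side of C7 stands C3, which is double-bonded to N8, an imine nitrogen with one hydrogen. On the other side stands N6. N6 holds three things: C7, an amino group at N1, and a nitrogen that is double-bonded to a methylene end. H1 is one of the hydrogens on N1.

Now the products, `[H]/[N:1]=[N:6]/N=C` and `C/[CH:7]=[CH:3]\[NH2:8]`. I go through the bonds one by one. N8-H1 forms. H1-N1 breaks. C7-N6 breaks, and that cut splits the molecule into two pieces. N6-N1 rises to a double bond. C3-C7 rises to a double bond. N8-C3 drops to a single bond. I count the atoms involved: N8, C3, C7, N6, N1, H1. At the saddle point these reacting atoms form a ring of six atoms.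

I fix the ground rules before any energy comes in. The saddle point and the minima on both sides were optimised at B3LYP-D3(BJ)/def2-SVP in the gas phase. The other levels are single points on those geometries. For the energies: unless something else is named, an energy here is an electronic energy at B3LYP-D3(BJ)/def2-SVP in the gas phase, and a barrier is counted from the minimum at the reactant end of the path.

What is open? How high is the barrier for this hydrogen shift with fragmentation? By how much does the number move when I change the level? Does the reaction energy move as well?

Shifts come ahead of absolute values. I take the levels one after another. The calculation gives this for the next level in line: set against B3LYP-D3(BJ)/def2-SVP, M06-2X/def2-TZVP//B3LYP-D3(BJ)/def2-SVP raises the barrier, counted from the minimum at the reactant end of the path, by 5.4 kcal/mol, both in electronic energy in the gas phase. Then I go on to the third level, where, set against B3LYP-D3(BJ)/def2-SVP, ωB97M-V/def2-TZVP//B3LYP-D3(BJ)/def2-SVP raises the barrier, counted from the minimum at the reactant end of the path, by 6.6 kcal/mol, both in electronic energy in the gas phase.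

Now the barriers themselves, same order. As the calculation has it, with the saddle point and the minima on both sides kept as optimised at B3LYP-D3(BJ)/def2-SVP, the barrier in electronic energy above the minimum at the reactant end of the path in the gas phase comes to 33.3 kcal/mol at B3LYP-D3(BJ)/def2-SVP, 38.7 kcal/mol at M06-2X/def2-TZVP and 39.9 kcal/mol at ωB97M-V/def2-TZVP.

The reaction energies get their own look. For the geometry's own level the calculation gives a reaction energy in electronic energy between the minima at the two ends of the path at B3LYP-D3(BJ)/def2-SVP in the gas phase that comes to 13.8 kcal/mol. The next level gives a reaction energy in electronic energy between the minima at the two ends of the path at M06-2X/def2-TZVP//B3LYP-D3(BJ)/def2-SVP in the gas phase that comes to 14.3 kcal/mol. The third level gives a reaction energy in electronic energy between the minima at the two ends of the path at ωB97M-V/def2-TZVP//B3LYP-D3(BJ)/def2-SVP in the gas phase that comes to 13.5 kcal/mol.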